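`CC1(C)CC(=O)[N-:1][N+:2]1=[CH2:5].C[N:6]=[CH2:3]`

Two bonds have to be made in this step, C5-C3 and N1-N6: `CC1(C)CC(=O)[N-:1][N+:2]1=[CH2:5].C[N:6]=[CH2:3]>>CC1(C)CC(=O)[N:1]2[N:2]1[CH2:5][CH2:3][N:6]2C`. Nothing has to be broken outright. C5-N2 drops to a single bond, and C3-N6 drops to a single bond.

The step drawn here, read from left to right, is a 1,3-dipolar cycloaddition of an azomethine imine to an imine. This way round is one of two ways in which these two partners could add; calculation alone does not settle which way such partners take in an experiment.

On the left stands `[CH2:5]=[N+:2]1[N-:1]C(=O)CC1(C)C`, a five-membered ring in which N1 carries the negative charge and N2 the positive one. N1 is joined to the carbonyl carbon, and N2 to the carbon with two methyl groups. A methylene group links those two carbons, which closes the ring. N2 also holds the methylene carbon C5 by a double bond. The partner `[CH2:3]=[N:6]C` carries no charge: its methylene carbon C3 is doubly bonded to N6, and N6 bears a methyl group.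

C5 has to reach C3, and N1 has to reach N6, so the atoms N1, N2, C5, C3 and N6 end up in a new ring of five atoms. The two rings of the drawn product share N1 and N2, and both formal charges are gone. In the drawn product N1 is bound to the carbonyl carbon, N2 and N6, while N2 is bound to N1, C5 and the carbon with two methyl groups. The path followed here is the exo one, with the methyl group on N6 pointing away from N2, the dipole's middle atom.

For all that comes next, the level is B3LYP-D3(BJ)/def2-SVP in the gas phase, the energies are given in electronic energy and a barrier is counted from the complex of the two partners, unless something else is named. Throughout, by bond order is meant the Wiberg bond order in the IAO basis.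

How far apart are C5 and C3, and N1 and N6, near the start of the stretch in which the bonds change? In the calculation, at 3% of the stretch of the path in which the bonds change, the electronic energy at B3LYP-D3(BJ)/def2-SVP in the gas phase is 6.9 kcal/mol above the complex of the two partners, with C5-C3 at 2.61 Å (bond order 0.07), N1-N6 at 2.57 Å (0.05).

Where does the transition state lie on that stretch? 31% of the stretch of the path in which the bonds change lies before the transition state.

Is this transition state early, central or late? Early or late is judged here by the bond orders: on average the two forming bonds have come 41% of their way at the transition state (early under 40%, late over 60%), which makes it central; the place on the way, in per cent of the stretch, is a second measure.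

How high is the saddle point? The step has a barrier that comes to 19.6 kcal/mol above the complex of the two partners, in electronic energy at B3LYP-D3(BJ)/def2-SVP in the gas phase. Beside it stands a barrier that comes to 23.5 kcal/mol above the complex of the two partners, in electronic energy at ωB97M-V/def2-TZVP//B3LYP-D3(BJ)/def2-SVP in the gas phase.

Along the path the bonds change in one stage.

What do C5-C3 and N1-N6 look like at the middle of the stretch? The computed path has it that at 50% of the stretch of the path in which the bonds change, the electronic energy at B3LYP-D3(BJ)/def2-SVP in the gas phase is 11.3 kcal/mol above the complex of the two partners, with C5-C3 at 1.61 Å (bond order 0.90), N1-N6 at 1.94 Å (0.59).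

From the point at 50% of that stretch the energy has 17.9 kcal/mol yet to fall to the minimum at the product end of the path. The step as a whole has a reaction energy that comes to -6.6 kcal/mol between the minima at the two ends of the path, in electronic energy at B3LYP-D3(BJ)/def2-SVP in the gas phase.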